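Step to work through: `CCC[C:9]#[N+:8][CH-:6][C:4]1=[C:1]([CH3:5])CCC1>>CCC/[CH:9]=[N:8]/[CH:6]=[C:4]1/CCC[C:1]1=[CH2:5]`. Reading the left side, C9 is the nitrile carbon and carries a propyl chain. Next to it stands N8 with the formal plus charge, then C6, which bears one hydrogen and the formal minus charge. C6 is attached to C4, a ring carbon joined by a double bond to C1. The ring has five atoms, all carbon. C1 carries the methyl group, with C5 as its carbon and H5 as the hydrogen that moves.

The step drawn here, read from left to right, is a [1,6] shift of hydrogen from a methyl group, cis to the dipole on the far carbon of the vinyl group, to the nitrile carbon of a C-vinyl nitrile ylide, giving a 2-azatriene.

Comparing the two sides of the drawing: H5-C5 breaks and H5-C9 forms. The skeleton between them is rewritten as well: C5-C1 rises to a double bond, C4-C6 rises to a double bond, C1-C4 drops to a single bond, and N8-C9 drops from a triple to a double bond. In the product, C1 and C4 each carry a double bond outside the ring.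

Things to pin down at the saddle point. How stretched are the two bonds to H5? Which of them has come further? Does the skeleton move along with the hydrogen, or does it wait? Does H5 carry a different charge in transit from the one it starts with? After that: how high is the step, and where does it land?

The saddle point has a single imaginary frequency of 1212i cm-1. For the moving hydrogen, the optimised structure has lengths of 1.39 Å for H5-C9 and 1.33 Å for H5-C5 at the transition state. For scale, compare an H5-C5 distance of 1.11 Å at the reactant end of the path and an H5-C9 distance of 1.11 Å at the product end of the path.

Now for the progress of these bonds: by bond order is meant the Wiberg bond order in the IAO basis, by charge the IAO charge, at B3LYP-D3(BJ)/def2-SVP. The two bonds to the moving hydrogen appear as H5-C9 with a bond order of 0.42 at the transition state and H5-C5 with a bond order of 0.50. At the transition state, H5-C5 and H5-C9 are about equally far along, with a synchronicity of 0.99 at the transition state.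

On to the skeleton, which comes out with C5-C1 with a bond order of 1.26 at the transition state, C4-C6 with a bond order of 1.28 and C1-C4 with a bond order of 1.48. Along the path the bonds change in one stage.

Charge on the hydrogen itself: H5 has a charge of 0.13 e on H5 at the reactant end of the path and a charge of 0.13 e on H5 at the transition state.

Placing the saddle point on the path, the transition state is central, and on average the two forming and breaking bonds stand at 46% of their change in bond order at the transition state.

Now the energies: unless the sentence names something else, read every energy as free energy (low modes after Grimme, 1 M) at ωB97M-V/def2-TZVP on geometries from B3LYP-D3(BJ)/def2-SVP in the gas phase and every barrier as measured from the reactant at its lowest located minimum. The climb in this step is a barrier that comes to 16.3 kcal/mol in free energy (low modes after Grimme, 1 M) above the reactant at its lowest located minimum at ωB97M-V/def2-TZVP//B3LYP-D3(BJ)/def2-SVP in the gas phase. The landing comes as a reaction energy of -22.3 kcal/mol in free energy (low modes after Grimme, 1 M) between the reactant and the product, each at its lowest located minimum at ωB97M-V/def2-TZVP//B3LYP-D3(BJ)/def2-SVP in the gas phase.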